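Question: for the cycloaddition of `[CH2:5]=[CH:2][C:4](=[CH2:6])Cl` to `CO[C:9]1=[CH:7]CCC1=O`, how far does the computed barrier depend on the level at which the energy is evaluated?

Two bonds have to be made, C5-C7 and C6-C9, and none has to be broken. With labels the step is written `Cl[C:4]([CH:2]=[CH2:5])=[CH2:6].CO[C:9]1=[CH:7]CCC1=O>>CO[C@@:9]12C(=O)CC[C@@H:7]1[CH2:5][CH:2]=[C:4](Cl)[CH2:6]2`. In the diene `Cl[C:4]([CH:2]=[CH2:5])=[CH2:6]`, C5 and C6 are the two methylene ends, C2 and C4 are the inner carbons, and C4 carries the chlorine. In the other molecule, `CO[C:9]1=[CH:7]CCC1=O`, C7 and C9 share the double bond of a five-membered ring; C9 bears the methoxy group and is the neighbour of the carbonyl carbon. As the ends join, C5-C2 drops to a single bond, C4-C6 drops to a single bond and C7-C9 drops to a single bond, while C2-C4 rises to a double bond. The product `CO[C@:9]12[CH2:6][C:4](Cl)=[CH:2][CH2:5][C@H:7]1CCC2=O` therefore holds a new six-membered ring fused to the old five-membered one along C7-C9, with the chlorine on the new double bond.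

At the saddle point the reacting atoms form a ring of six atoms, and its shape is exo. This saddle point and the minima on both sides were optimised at B3LYP-D3(BJ)/def2-SVP in the gas phase; every other level enters as a single point on those structures.

What does each change of level do to the barrier, and how high is the barrier at each level? As a convention, energies are given in electronic energy at B3LYP-D3(BJ)/def2-SVP in the gas phase, unless something else is named, and a barrier is counted from the separated molecules.

The shifts are taken in this order: the same basis set with the other functional name, then the other basis set. For the former, in electronic energy in the gas phase, the change from B3LYP-D3(BJ)/def2-SVP to B3LYP/def2-SVP//B3LYP-D3(BJ)/def2-SVP raises the barrier, counted from the separated molecules, by 11.6 kcal/mol. For the latter, in electronic energy in the gas phase, the change from B3LYP-D3(BJ)/def2-SVP to B3LYP-D3(BJ)/6-31G(d)//B3LYP-D3(BJ)/def2-SVP moves the barrier, counted from the separated molecules, by 0.3 kcal/mol, which counts as about the same.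

Now the barriers themselves, beginning with the level of the geometry. There the calculation finds an 11.6 kcal/mol barrier in electronic energy above the separated molecules at B3LYP-D3(BJ)/def2-SVP in the gas phase. The single points of the second level yield a 23.3 kcal/mol barrier in electronic energy above the separated molecules at B3LYP/def2-SVP//B3LYP-D3(BJ)/def2-SVP in the gas phase. For the third level the result is an 11.9 kcal/mol barrier in electronic energy above the separated molecules at B3LYP-D3(BJ)/6-31G(d)//B3LYP-D3(BJ)/def2-SVP in the gas phase.

How do the two sides of the step compare in energy? The level of the geometry gives a reaction energy in electronic energy between the separate, relaxed molecules of the two sides at B3LYP-D3(BJ)/def2-SVP in the gas phase that comes to -38.7 kcal/mol. The second level has a reaction energy in electronic energy between the separate, relaxed molecules of the two sides at B3LYP/def2-SVP//B3LYP-D3(BJ)/def2-SVP in the gas phase that comes to -28.5 kcal/mol. The third level has a reaction energy in electronic energy between the separate, relaxed molecules of the two sides at B3LYP-D3(BJ)/6-31G(d)//B3LYP-D3(BJ)/def2-SVP in the gas phase that comes to -39.0 kcal/mol. Outside that comparison, ωB97M-V/def2-TZVP, which benchmarks usually find more accurate, gives this step a barrier of 20.6 kcal/mol and a reaction energy of -40.5 kcal/mol on the same geometries.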